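What stands on or next to the reacting atoms in `C[C@@H]1[C@@H](CO)[C@H:4]2[CH:7]=[CH:8][C@@H:9]1[N:3]=[N:6]2>>C[C@@H]1[C@@H](CO)[CH:4]=[CH:7][CH:8]=[CH:9]1.[N:3]#[N:6]`? C4 and C9 are the two bridgehead carbons, and each holds one nitrogen of the N3-N6 unit: C9 carries N3 and C4 carries N6. Beyond that, each of them bears a hydrogen and no substituent of its own. Next to C4 stands the ring carbon with the hydroxymethyl group, and next to C9 stands the ring carbon with the methyl group. These two substituted carbons are bonded to each other. C7 and C8 form the remaining bridge, joined by a double bond.

As drawn, from left to right, this step is a retro-Diels-Alder loss of dinitrogen from the bridged adduct of an azine and an alkene or allene.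

What has to change? Two bonds break, C9-N3 and N6-C4. In the drawn product, C4-C7 rises to a double bond, C9-C8 rises to a double bond, N3-N6 rises to a triple bond, and C7-C8 drops to a single bond. N3 and N6 leave as dinitrogen, and both substituents stay on the ring of six carbons.

The drawing leaves two things open. How high is the saddle point between the two sides, and how much does that number depend on the level used to get it? The saddle point and the minima on both sides were optimised at B3LYP-D3(BJ)/def2-SVP, and every other level here is a single point on those geometries. For the energies, here the level is B3LYP-D3(BJ)/def2-SVP in the gas phase, energies are told in electronic energy and a barrier is measured from the reactant at its lowest located minimum, save where something else is named.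

Take the basis set alone, with the functional kept. The calculation finds that going from B3LYP-D3(BJ)/def2-SVP to B3LYP-D3(BJ)/6-31G(d)//B3LYP-D3(BJ)/def2-SVP, in electronic energy in the gas phase, moves the barrier, counted from the reactant at its lowest located minimum, by 0.6 kcal/mol: the two values count as about the same. What does a change of functional and basis set at once do? Computed on those geometries, going from B3LYP-D3(BJ)/def2-SVP to M06-2X/def2-TZVP//B3LYP-D3(BJ)/def2-SVP, in electronic energy in the gas phase, moves the barrier, counted from the reactant at its lowest located minimum, by 1.0 kcal/mol: the two values count as about the same. And with the basis set kept and the functional exchanged? On the same geometries, going from B3LYP-D3(BJ)/def2-SVP to PBE0-D3(BJ)/def2-SVP//B3LYP-D3(BJ)/def2-SVP, in electronic energy in the gas phase, raises the barrier, counted from the reactant at its lowest located minimum, by 3.8 kcal/mol. One further level stands open, and for it going from B3LYP-D3(BJ)/def2-SVP to ωB97M-V/def2-TZVP//B3LYP-D3(BJ)/def2-SVP, in electronic energy in the gas phase, raises the barrier, counted from the reactant at its lowest located minimum, by 2.2 kcal/mol.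

A shift leaves the height itself open. How high is the barrier at each level? In the calculation, one set of structures, the saddle point and the minima on both sides as optimised at B3LYP-D3(BJ)/def2-SVP, gives a barrier in electronic energy above the reactant at its lowest located minimum in the gas phase of 8.0 kcal/mol at B3LYP-D3(BJ)/def2-SVP, 7.4 kcal/mol at B3LYP-D3(BJ)/6-31G(d), 9.0 kcal/mol at M06-2X/6-311+G(d,p), 9.0 kcal/mol at M06-2X/def2-TZVP, 11.8 kcal/mol at PBE0-D3(BJ)/def2-SVP and 10.2 kcal/mol at ωB97M-V/def2-TZVP.

Now the two sides themselves: where do the separate products lie against the reactant at each level? The geometry's own level opens the series with a reaction energy of -33.4 kcal/mol at B3LYP-D3(BJ)/def2-SVP in the gas phase, in electronic energy, between the separate, relaxed molecules of the two sides. Beside it stands a reaction energy of -32.0 kcal/mol at B3LYP-D3(BJ)/6-31G(d)//B3LYP-D3(BJ)/def2-SVP in the gas phase, in electronic energy, between the separate, relaxed molecules of the two sides. Then come a reaction energy of -38.2 kcal/mol at M06-2X/6-311+G(d,p)//B3LYP-D3(BJ)/def2-SVP in the gas phase, in electronic energy, between the separate, relaxed molecules of the two sides and a reaction energy of -39.9 kcal/mol at M06-2X/def2-TZVP//B3LYP-D3(BJ)/def2-SVP in the gas phase, in electronic energy, between the separate, relaxed molecules of the two sides. Next stands a reaction energy of -25.1 kcal/mol at PBE0-D3(BJ)/def2-SVP//B3LYP-D3(BJ)/def2-SVP in the gas phase, in electronic energy, between the separate, relaxed molecules of the two sides. The series closes with a reaction energy of -37.9 kcal/mol at ωB97M-V/def2-TZVP//B3LYP-D3(BJ)/def2-SVP in the gas phase, in electronic energy, between the separate, relaxed molecules of the two sides.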